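Begin at the reactant end of the path, where every bond still stands as drawn and nothing has been granted. The step on trial is `CC(=O)/[CH:6]=[N+:9](/C)[O-:3].CC[C:8]#[CH:7]>>CC[C:8]1=[CH:7][C@@H:6](C(C)=O)[N:9](C)[O:3]1`. The step drawn here, read from left to right, is a 1,3-dipolar cycloaddition of a nitrone to an alkyne. Read the left side atom by atom. In the nitrone, C6 carries a hydrogen and an acetyl group and is double-bonded to N9. N9 carries a methyl group and O3; the formal positive charge sits on N9 and the formal negative charge on O3. In the alkyne, C7 and C8 share a triple bond, with a hydrogen on C7 and an ethyl group on C8.

Now the right side, read with the same suspicion. Two bonds form, C6-C7 and O3-C8, and they close a ring of five atoms: C6, C7, C8, O3 and N9. C6-N9 drops to a single bond. The triple bond C7-C8 is drawn double on the right. N9-O3 is drawn single on both sides, and both formal charges are gone. C6 keeps its acetyl group and its hydrogen and is a stereocentre in the ring.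

First the terms. Energies are given in electronic energy at B3LYP-D3(BJ)/def2-SVP in the gas phase and a barrier is counted from the complex of the two partners, unless something else is named. Likewise, the charges are IAO charges and the bond orders are of Wiberg's kind, in the IAO basis.

Where on the path does the transition state lie? The transition state comes at 40% of the stretch of the path in which the bonds change. The atoms to inspect there are C6, C7, C8 and O3, the ends of the two bonds that must form. Once 40% of the stretch of the path in which the bonds change lies behind, the electronic energy at B3LYP-D3(BJ)/def2-SVP in the gas phase has come to 14.9 kcal/mol above the complex of the two partners; C6-C7 measures 2.17 Å (bond order 0.34), O3-C8 measures 2.12 Å (0.31).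

How high is the barrier, and what does a second level of theory give? The calculation gives a barrier of 14.9 kcal/mol above the complex of the two partners, in electronic energy at B3LYP-D3(BJ)/def2-SVP in the gas phase. Beside it stands a barrier of 16.7 kcal/mol above the complex of the two partners, in electronic energy at ωB97M-V/def2-TZVP//B3LYP-D3(BJ)/def2-SVP in the gas phase.

How far have the two forming bonds come at the transition state, measured by bond order? The two forming bonds have made 32% of their change in bond order at the transition state, on average: by that measure (under 40% early, over 60% late) it is early; where it lies on the way, in per cent of the stretch, is another measure. Along the path the bonds change in one stage.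

What do C6-C7 and O3-C8 measure at the close of the stretch? Once 99% of the stretch of the path in which the bonds change lies behind, the electronic energy at B3LYP-D3(BJ)/def2-SVP in the gas phase has come to 30.8 kcal/mol below the complex of the two partners; C6-C7 measures 1.55 Å (bond order 0.96), O3-C8 measures 1.44 Å (0.97). Take care: the path goes on beyond the point at 99% of that stretch: the energy there is still 10.7 kcal/mol above the minimum at the product end of the path. The calculation finds a reaction energy of -41.5 kcal/mol between the minima at the two ends of the path, in electronic energy at B3LYP-D3(BJ)/def2-SVP in the gas phase.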